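`CO[C:6](C)=[C:8]=O.FC(F)C[CH:5]=[O:4]>>CO[C@@:6]1(C)[C:8](=O)[O:4][C@H:5]1CC(F)F`

`CC(C)[C:6](C)=[C:8]=O.FC(F)C[CH:5]=[O:4]>>CC(C)[C@@:6]1(C)[C:8](=O)[O:4][C@H:5]1CC(F)F`

Each of the two reactions drawn here, read from left to right, is a [2+2] cycloaddition of a ketene with a carbonyl compound to a beta-lactone.

One swap separates the two drawings: the group on C6 is methoxy in the methoxy member and isopropyl in the isopropyl member. Everything else is shared. C6 is the substituted end of the ketene: besides the varied group it bears a methyl group and a double bond to C8, and C8 has a double bond to the ketene oxygen. The partner in both members is an aldehyde with a three-carbon chain and two fluorines on its terminal carbon; C5 is its carbonyl carbon, O4 its carbonyl oxygen. Two bonds form: C6-C5 and C8-O4. Nothing is drawn as breaking outright: C6-C8 drops to a single bond, and C5-O4 drops to a single bond. The varied group sits directly on C6, a reacting atom that gains a bond to C5. Each product is a four-membered ring of three carbons and one oxygen. Its ring path runs C6, C8, O4, C5. C8 keeps the old ketene oxygen as a carbonyl, C6 holds the methyl and the varied group, and C5 holds a hydrogen and the rest of the fluorinated chain.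

Every barrier below is an electronic energy in the gas phase; both members' barriers are counted from the separated molecules; no structure is optimised anew for either level: the geometries are those of B3LYP-D3(BJ)/def2-SVP; at 1.0 kcal/mol or less a gap counts as too close to call.

For the methoxy member the barrier at B3LYP/def2-SVP is 19.1 kcal/mol, for the isopropyl member it is 30.3 kcal/mol: the two lie 11.2 kcal/mol apart, and the methoxy member has the lower barrier.

At B3LYP-D3(BJ)/def2-SVP, the methoxy member has a barrier of 12.9 kcal/mol and the isopropyl member one of 21.8 kcal/mol; the gap is 8.9 kcal/mol, and the lower barrier is the methoxy member's.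

The methoxy member's barrier moves by -6.2 kcal/mol from B3LYP/def2-SVP to B3LYP-D3(BJ)/def2-SVP, the isopropyl member's by -8.5 kcal/mol; the gap between the two, counted as the isopropyl member's barrier less the methoxy member's, changes from +11.2 kcal/mol to +8.9 kcal/mol, by 2.3 kcal/mol.

Across 461 counted pairs of 357 reactions in this class, a gap moves by 0.7 kcal/mol in the median where a barrier moves by 5.6 kcal/mol (sizes alone), and by 1.4 kcal/mol or less in eight pairs of ten; 356 of the pairs have a gap that is called at B3LYP/def2-SVP: at B3LYP-D3(BJ)/def2-SVP the order is kept in 318 of these, turned round in 1 and too close to call in 37; this pair is one of those counted.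

If a further pair of this class is in question, the gap at B3LYP/def2-SVP stands for the gap at B3LYP-D3(BJ)/def2-SVP, give or take 1.4 kcal/mol in eight cases of ten; against a gap's 0.7 kcal/mol, a barrier's own median move is 5.6 kcal/mol: twice as much or more; these numbers are on the change of level alone, not on how true either level is.

Here the gap moves by 2.3 kcal/mol, which is beyond the allowance of 1.4 kcal/mol; the order of the two holds, with the methoxy member the lower at B3LYP/def2-SVP as at B3LYP-D3(BJ)/def2-SVP.

How often such an estimate holds was counted on some computed cases of the class; for further cases it may hold less often.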